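Question: for the step drawn below, how high is the barrier, how long are the two bonds to silicon at the transition state, and where on the path does that transition state stand?

The forecaster could see the structures, the bonds that change, the level, the medium and the question, and it could see no number of the calculation. The step as drawn is `CC[C:1](=[O:8])/[C:3](Cl)=[C:7](/C)[O:5][SiH3:2]>>CC/[C:1]([O:8][SiH3:2])=[C:3](\Cl)[C:7](C)=[O:5]`. The step drawn here, read from left to right, is a 1,5-shift of a silyl group between the two oxygens of a silyl enol ether of a 1,3-dicarbonyl compound.

The drawing gives the connections. In the reactant, Si2 is bonded to O5, and O5 is bonded to C7. C7 carries a methyl group and is joined by a double bond to C3, which carries the chlorine. C3 is joined by a single bond to C1, and C1 carries the ethyl group and a double bond to O8. The product holds the same atoms in the other arrangement: Si2 is bonded to O8, C1 is joined to C3 by a double bond, and C7 is joined to O5 by a double bond. Read from the two drawings, O8-Si2 forms and O5-Si2 breaks. C1-C3 rises to a double bond and C7-O5 rises to a double bond, while O8-C1 drops to a single bond and C3-C7 drops to a single bond. The silyl group passes from one oxygen to the other, and the double bonds swap places along the chain from O5 through C7, C3 and C1 to O8.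

The forecaster reasoned that reactant and product were compounds of the same type. It reasoned that they differed only in which carbon carried the silyloxy group. It expected the step to be close to thermoneutral. From that it expected a transition state near the midpoint of the path. The forecaster thought that the ethyl and methyl groups would act as spectators. The forecaster pictured silicon held between the two oxygens in a pentacoordinate arrangement. It expected the two bonds to silicon to be stretched and of similar length at that point. The forecaster argued that a silyl group bearing only hydrogens would expand its coordination readily. The forecaster concluded that this readiness and the near-thermoneutral character should keep the barrier down.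

The calculation locates a saddle point with a single imaginary frequency of 269i cm-1. Take the forming bond: the path brings it to O8-Si2 measuring 1.73 Å at the product end of the path. The optimised structure in between has O8-Si2 measuring 1.90 Å at the transition state. The forecast of 2.05 Å for O8-Si2 is 0.15 Å longer than the calculated value and counts as a hit.

The breaking bond starts from O5-Si2 measuring 1.73 Å at the reactant end of the path. The same optimised structure has O5-Si2 measuring 1.90 Å at the transition state. The forecast of 2.05 Å for O5-Si2 is 0.15 Å longer than the calculated value and counts as a hit.

Lengths give one view of this structure, and bond orders give another. The charges are IAO charges and the bond orders are of Wiberg's kind, in the IAO basis, at B3LYP-D3(BJ)/def2-SVP. How far have the bonds come? The two bonds to silicon stand at a bond order of 0.47 for O8-Si2 at the transition state and a bond order of 0.47 for O5-Si2. The carbon chain has a bond order of 1.32 for C1-C3 beside a bond order of 1.32 for C3-C7. The two carbon-oxygen bonds stand at a bond order of 1.40 for C7-O5 and a bond order of 1.40 for O8-C1. Measured against the two ends of the path, O8-Si2 has made 60% of its change in bond order, and O5-Si2 has made 41% of its change in bond order. On average the two forming and breaking bonds stand at 51% of their change in bond order. The blind forecast that the transition state would be central holds: the saddle point is central.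

Further detail of the saddle region comes from the motion and the path. Of the stretching of the two forming and breaking bonds in the imaginary mode, O8-Si2 makes up 49%, and of the stretching of the two forming and breaking bonds in the imaginary mode, O5-Si2 makes up 51%. The calculation adds a synchronicity of 0.81 at the transition state. Along the path the bonds change in one stage.

The charges come in pairs. For O5 the pair is a charge of -0.52 e on O5 at the reactant end of the path and a charge of -0.46 e on O5 at the transition state. For O8 it is a charge of -0.44 e on O8 at the reactant end of the path and a charge of -0.46 e on O8 at the transition state. For Si2 it is a charge of 0.86 e on Si2 at the reactant end of the path and a charge of 0.85 e on Si2 at the transition state.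

The remaining question is the height of the climb. What follows is electronic energy with zero-point energy at PBE0-D3(BJ)/def2-SVP on geometries from B3LYP-D3(BJ)/def2-SVP in the gas phase wherever nothing else is named, with each barrier counted from the reactant at its lowest located minimum. Between the two sides of the step, the calculation has a reaction energy of 0.8 kcal/mol in electronic energy with zero-point energy between the separate, relaxed molecules of the two sides at PBE0-D3(BJ)/def2-SVP//B3LYP-D3(BJ)/def2-SVP in the gas phase. Two continuum media come next. Going from the gas phase to a conductor-like polarizable continuum model of acetonitrile at B3LYP-D3(BJ)/def2-SVP, in electronic energy, lowers the barrier, counted from the reactant at its lowest located minimum, by 1.2 kcal/mol. Going from the gas phase to a conductor-like polarizable continuum model of toluene at B3LYP-D3(BJ)/def2-SVP, in electronic energy, moves the barrier, counted from the reactant at its lowest located minimum, by 0.7 kcal/mol, which counts as about the same.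

Now the barrier itself. The barrier in electronic energy with zero-point energy above the reactant at its lowest located minimum in the gas phase, always with the saddle point and the minima on both sides as optimised at B3LYP-D3(BJ)/def2-SVP, comes to 4.9 kcal/mol at B3LYP-D3(BJ)/def2-SVP, 5.2 kcal/mol at B3LYP-D3(BJ)/def2-TZVP, 5.7 kcal/mol at M06-2X/def2-TZVP, 5.0 kcal/mol at ωB97M-V/def2-TZVP and 3.8 kcal/mol at PBE0-D3(BJ)/def2-SVP. The blind forecast of 14.0 kcal/mol for the barrier in electronic energy with zero-point energy above the reactant at its lowest located minimum at PBE0-D3(BJ)/def2-SVP//B3LYP-D3(BJ)/def2-SVP in the gas phase lies 10.2 kcal/mol over the calculated value.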